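A: The step as drawn: `CNC(=O)[C@H:1]([CH3:9])[N+:5](C)(C)[O-:3]>>CNC(=O)[CH:1]=[CH2:9].C[N:5](C)[OH:3]`. The bonds to make and break come straight off it: H9-O3 forms, H9-C9 breaks, C1-N5 breaks, and C9-C1 rises to a double bond.

B: Where do those atoms sit in the reactant, `CNC(=O)[C@H:1]([CH3:9])[N+:5](C)(C)[O-:3]`?

A: C1 is the stereocentre. It carries the amide carbonyl, one hydrogen, the methyl carbon C9 and N5. N5 has four neighbours: C1, two methyl groups and O3. As drawn, N5 bears a positive formal charge and O3 a negative one, and the two atoms share a bond.

B: Which atom takes the hydrogen, and from where does it reach it?

A: O3 takes it. O3 is bonded to N5, N5 to C1, C1 to C9, and C9 holds H9, so H9 moves within one molecule. No second reagent stands on the left of the arrow.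

B: And what comes apart at the end?

A: Two neutral molecules as drawn. `[CH2:9]=[CH:1]C(=O)NC` is the alkene, with the amide still on C1 and C9 as its methylene end. `C[N:5](C)[OH:3]` is the hydroxylamine: N5 keeps both methyl groups and O3, and O3 now carries the former H9.

B: Does the amide group take part in any of this?

A: It stands unchanged on both sides of the arrow.

B: How are the four bond changes spread over the path?

A: All four belong to the same step, with one saddle point between the reactant and the two products. At that saddle point the amide carbonyl group is s-trans to the forming C9-C1 double bond.

B: How high is it, counted from the reactant end?

A: No structure was relaxed in a solvent: each number there rests on single points at the gas-phase geometries and is set against the gas phase; energies are electronic, at B3LYP-D3(BJ)/def2-SVP, the barrier counted from the minimum at the reactant end of the path; 0.5 kcal/mol or less counts as about the same. In the calculation the step has a barrier of 13.1 kcal/mol in the gas phase.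

B: For acetonitrile, the conductor-like model raises the barrier by 4.8 kcal/mol; SMD raises it by 3.7 kcal/mol.

A: For toluene, the conductor-like model raises the barrier by 2.6 kcal/mol; SMD raises it by 1.4 kcal/mol.

B: Of the two solvents in the conductor-like model, acetonitrile gives the higher barrier, by 2.2 kcal/mol.

A: By charge is meant the IAO charge.

B: The named atoms as drawn are C1, the carbon bearing the amide carbonyl, its methyl carbon C9, H9 on C9, N5, and O3 on N5, and at them H9-O3 forms, H9-C9 and C1-N5 break, and C9-C1 rises to a double bond.

A: At the transition state the named atoms bear 0.28 e less charge, signs aside, than at the reactant end of the path. Take 100 steps computed alike whose named atoms bear over 0.10 e less charge, signs aside, at the transition state: acetonitrile in the conductor-like model lowers the barrier in 31 of them, leaves it about the same in 36 and raises it in 33; this step is among the 33 with the higher barrier; in SMD acetonitrile raises this step's barrier. For steps of this kind the more reliable ωB97M-V/def2-TZVP puts the gas-phase barrier about 9 kcal/mol higher than B3LYP-D3(BJ)/def2-SVP does, which would make it about 22 kcal/mol for this step.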